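Start with the frontier orbitals of the two molecules: partner A is `CC(=O)[C:5]#[N+:8][O-:1]`, which bears O1, C5 and N8, and partner B is `C[C:7](=[O:9])c1cccs1`, which bears C7 and O9. Partner A has the HOMO of partner A at -7.6 eV at B3LYP-D3(BJ)/def2-SVP and the LUMO of partner A at -2.3 eV at B3LYP-D3(BJ)/def2-SVP. Partner B has the HOMO of partner B at -6.9 eV at B3LYP-D3(BJ)/def2-SVP and the LUMO of partner B at -1.8 eV at B3LYP-D3(BJ)/def2-SVP. Which pairing of a filled orbital with an empty one lies closer? The gap from the HOMO of partner B to the LUMO of partner A at B3LYP-D3(BJ)/def2-SVP, 4.6 eV, is smaller than the gap from the HOMO of partner A to the LUMO of partner B at B3LYP-D3(BJ)/def2-SVP, 5.8 eV.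

What do those two molecules do? The reaction as drawn is `CC(=O)[C:5]#[N+:8][O-:1].C[C:7](c1cccs1)=[O:9]>>CC(=O)[C:5]1=[N:8][O:1][C@@:7](C)(c2cccs2)[O:9]1`. The step drawn here, read from left to right, is a 1,3-dipolar cycloaddition of a nitrile oxide to a carbonyl group.

Which bonds have to form? C5 joins O9 and C7 joins O1, so a ring closes. The drawn product has a ring of five atoms: C5, N8, O1, C7 and O9. In the drawing, C5-N8 drops to a double bond and O9-C7 drops to a single bond. An acetyl group sits on C5, while C7 carries a methyl group and a thiophene ring. The two ends of the new ring thus differ in what they carry, and the drawing leaves open how the two new bonds compare at the saddle point.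

What does that saddle point look like? The optimised structure has lengths of 1.88 Å for C5-O9 and 2.29 Å for O1-C7 at the transition state, and its vibrations include a single imaginary frequency of 429i cm-1.

Charges are IAO charges and bond orders are Wiberg bond orders in the IAO basis, at B3LYP-D3(BJ)/def2-SVP. With that scale in hand, how do the two new bonds compare? The bond order of C5-O9 at the transition state, 0.37, is larger than that of O1-C7, 0.21. Measured along the whole path, C5-O9 stands at 35% of its change in bond order at the transition state, and O1-C7 stands at 23% of its change in bond order.

And the bonds that were already there? At the saddle point the calculation has an O9-C7 bond order of 1.46 and an N8-O1 bond order of 1.39.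

Where between reactants and product does this structure lie? This is an early transition state.

Does any intermediate interrupt the path? Along the path the bonds change in one stage.

How high is the climb? Energies are given in electronic energy with zero-point energy at ωB97M-V/def2-TZVP//B3LYP-D3(BJ)/def2-SVP in the gas phase and a barrier is counted from the complex of the two partners, unless something else is named. The saddle point stands at a barrier of 20.0 kcal/mol above the complex of the two partners, in electronic energy with zero-point energy at ωB97M-V/def2-TZVP//B3LYP-D3(BJ)/def2-SVP in the gas phase.

Where does the step end? The ring closes with a reaction energy that comes to -24.0 kcal/mol between the minima at the two ends of the path, in electronic energy with zero-point energy at ωB97M-V/def2-TZVP//B3LYP-D3(BJ)/def2-SVP in the gas phase.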